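Start with the two alkenes as drawn. In `C[C:6](C)=[CH:1]C=O` and `C[C:6](C)=[CH:1]C1CC1` the carbon C6 bears two methyl groups and a double bond to C1, and C1 bears one hydrogen and one further group. That group is what varies: formyl in the first alkene, cyclopropyl in the second. The partner is the same in both reactions, `C[C:7]#[N+:8][S-:5]`, a chain of C7, N8 and S5 with a methyl group on C7. Two new bonds must form, C7-C6 and S5-C1. C6-C1 drops to a single bond, and C7-N8 is drawn triple in the partner and double in the product. Each product, `C[C:7]1=[N:8][S:5][C@H:1](C=O)[C:6]1(C)C` and `C[C:7]1=[N:8][S:5][C@@H:1](C2CC2)[C:6]1(C)C`, holds a five-membered ring. The changed group sits directly on C1, an atom that gains a bond, and one atom away from C6, the other alkene carbon.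

From the structures alone, one would start with what the partner wants to do. The forecaster reasoned that the sulfur-bearing partner would push charge into the alkene. It expected the formyl group to lower the alkene's empty orbital, and it thought the partner would pass charge into that orbital as the bonds formed. It expected the cyclopropyl group to act as a mild donor that would offer the partner no such help. The forecaster assumed that the surroundings of C6 would be identical in the two alkenes, and it reasoned that only the electronic help from the group on C1 would differ. The forecaster concluded that the formyl member would have the lower barrier, and it guessed a definite size for the gap.

Barriers are counted from the separated molecules; unless something else is named they are given in electronic energy, in the gas phase, at ωB97M-V/def2-TZVP//B3LYP-D3(BJ)/def2-SVP. The blind forecast that the formyl member would have the lower barrier holds: the barrier in electronic energy above the separated molecules at ωB97M-V/def2-TZVP//B3LYP-D3(BJ)/def2-SVP in the gas phase for the cyclopropyl member, 13.9 kcal/mol, is higher than that for the formyl member, 11.0 kcal/mol. As to the size of the gap, the blind forecast of 3.0 kcal/mol for the gap by which the formyl member would lie below the other, both barriers taken in electronic energy above the separated molecules at ωB97M-V/def2-TZVP//B3LYP-D3(BJ)/def2-SVP in the gas phase, came out 0.1 kcal/mol too large, which counts as a hit. With cyclopropyl on C1 in place of formyl, the barrier in electronic energy above the separated molecules at ωB97M-V/def2-TZVP//B3LYP-D3(BJ)/def2-SVP in the gas phase of the cyclopropyl member lies 2.9 kcal/mol above that of the formyl member.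

Now to the transition state of each member. The bond orders are of Wiberg's kind, in the IAO basis and the charges are IAO charges, at B3LYP-D3(BJ)/def2-SVP. The transition state is early in both members. The changed group stands on C1. The bonds to ask about are S5-C1, then C7-C6. How far has each come in the two members? The two members are about the same in the share of its change in bond order that C7-C6 has made, the share of its change in bond order that S5-C1 has made and the charge on C7, all at the transition state.

The remaining reacting atoms are where the two members part. On C1, the atom that carries the changed group, the charge on C1 at the transition state of the cyclopropyl member, -0.12 e, is more positive than that at the transition state of the formyl member, -0.20 e. At the sulfur end of the new S5-C1 contact, the charge on S5 at the transition state of the cyclopropyl member, -0.02 e, is more negative than that at the transition state of the formyl member, 0.07 e. On C6, the other carbon of the alkene, the charge on C6 at the transition state of the cyclopropyl member, -0.01 e, is more negative than that at the transition state of the formyl member, 0.04 e. Where the step ends, the reaction energy in electronic energy between the separate, relaxed molecules of the two sides at ωB97M-V/def2-TZVP//B3LYP-D3(BJ)/def2-SVP in the gas phase for the formyl member, -46.4 kcal/mol, is higher than that for the cyclopropyl member, -49.4 kcal/mol.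

Which of these charges goes along with the barrier in this pair?

In this pair the lower barrier in electronic energy above the separated molecules at ωB97M-V/def2-TZVP//B3LYP-D3(BJ)/def2-SVP in the gas phase goes with the more positive charge on C6 at the transition state.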